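How close did a forecast made from the structures alone come to the calculation for this step?

Let us take it slowly, beginning with what the forecaster had in hand. It could see the two structures, the bonds that change and the question being asked. It could see no number of the calculation: no energy, no distance and no bond order. So we begin where it began, with the step as drawn: `[CH2:5]=[O+:3][O-:9].C=CC(=O)[CH:4]=[CH2:2]>>C=CC(=O)[C@H:4]1[O:9][O:3][CH2:5][CH2:2]1`.

The step drawn here, read from left to right, is a 1,3-dipolar cycloaddition of a carbonyl oxide to an alkene.

Partner A is `[CH2:5]=[O+:3][O-:9]`, which bears O3, C5 and O9, and partner B is `C=CC(=O)[CH:4]=[CH2:2]`, which bears C2 and C4.

Read the drawing atom by atom. In partner A, C5 is double-bonded to O3, which carries the formal plus charge. O3 is bonded in turn to O9, which carries the formal minus charge. In partner B, the terminal carbon C2 is double-bonded to C4, and C4 is attached to a carbonyl group that bears a second vinyl group. Two bonds form: C5-C2 and O9-C4. C5-O3 drops to a single bond, and C2-C4 drops to a single bond. The product carries a five-membered ring with two adjacent oxygens, and the carbonyl group and the second vinyl group stay outside that ring.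

Now the forecaster's reasoning. The forecaster reasoned that carbonyl oxides are highly reactive dipoles. It argued that the two new bonds are very strong relative to the pi bonds lost. The reaction should therefore be strongly exothermic, and the barrier should be small. The forecaster expected an early transition state, with both forming bonds long and the ring still far from closed. It mistook C5 for the nucleophilic end of the dipole and O9 for the electrophilic end, when in a carbonyl oxide it is the other way round. It judged that C2 is the electron-poor site of the enone. From this pairing the forecaster expected C5-C2 to be the shorter of the two contacts at the transition state, with O9-C4 noticeably longer.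

Now to the calculation, beginning with one convention for its energies: unless something else is named, an energy here is an electronic energy at B3LYP-D3(BJ)/def2-TZVP on geometries from B3LYP-D3(BJ)/def2-SVP in the gas phase, and a barrier is counted from the separated molecules. For the whole step the calculation gives a -60.8 kcal/mol reaction energy in electronic energy between the separate, relaxed molecules of the two sides at B3LYP-D3(BJ)/def2-TZVP//B3LYP-D3(BJ)/def2-SVP in the gas phase. Next comes the climb, and there are two ways of counting it. The first count gives a 2.4 kcal/mol barrier in electronic energy above the complex of the two partners at B3LYP-D3(BJ)/def2-TZVP//B3LYP-D3(BJ)/def2-SVP in the gas phase. The second count gives a -6.3 kcal/mol barrier in electronic energy above the separated molecules at B3LYP-D3(BJ)/def2-TZVP//B3LYP-D3(BJ)/def2-SVP in the gas phase. The blind forecast of 6.0 kcal/mol for the barrier in electronic energy above the separated molecules at B3LYP-D3(BJ)/def2-TZVP//B3LYP-D3(BJ)/def2-SVP in the gas phase was 12.3 kcal/mol too high.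

The minus sign means that the saddle point lies below the separated molecules, which first bind to a complex 8.7 kcal/mol below them.

Let us turn to the geometry of the saddle point, a structure with a single imaginary frequency of 76i cm-1. The optimised structure has a C5-C2 distance of 3.32 Å at the transition state. The forecast of 2.15 Å for C5-C2 was 1.17 Å too short. For the second new bond, the same structure has an O9-C4 distance of 2.84 Å. The forecast of 2.45 Å for O9-C4 was 0.39 Å too short. The guess that C5-C2 would be the shorter contact did not hold: O9-C4 is the shorter of the two. The finished ring has a C5-C2 distance of 1.54 Å at the product end of the path and an O9-C4 distance of 1.42 Å.

What does reaching the saddle point ask of each molecule? The electronic distortion energy of partner A at B3LYP-D3(BJ)/def2-SVP in the gas phase, 0.2 kcal/mol, and that of partner B, 0.3 kcal/mol, are about the same. Set against that stands an electronic interaction energy of -9.2 kcal/mol between the two distorted partners at the transition state at B3LYP-D3(BJ)/def2-SVP in the gas phase. On the orbitals of the two molecules, the gap from the HOMO of partner A to the LUMO of partner B at B3LYP-D3(BJ)/def2-SVP, 4.4 eV, and the gap from the HOMO of partner B to the LUMO of partner A at B3LYP-D3(BJ)/def2-SVP, 4.4 eV, are about the same.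

One question remains: how far has the bonding come at the saddle point? The charges are IAO charges and the bond orders are of Wiberg's kind, in the IAO basis, at B3LYP-D3(BJ)/def2-SVP. The new contacts show a bond order of 0.03 for C5-C2 at the transition state and a bond order of 0.02 for O9-C4. The bonds drawn double in the reactants show a bond order of 1.57 for C5-O3 and a bond order of 1.89 for C2-C4. Expressed as progress, the two forming bonds have made 2% of their change in bond order on average. The motion over the saddle point divides like this: C5-C2 makes up 91% of the stretching of the two forming bonds in the imaginary mode, and O9-C4 makes up 9% of the stretching of the two forming bonds in the imaginary mode. The blind forecast that the transition state would be early holds: this is an early transition state. B3LYP-D3(BJ)/def2-TZVP puts this step's reaction energy too high: on the same geometries ωB97M-V/def2-TZVP gives -71.4 kcal/mol.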